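The groups on the reacting atoms can be read straight from the drawing of the reaction: `COC(=O)[N-:6][N+:2](C)=[CH2:4].CC[C:8]#[C:3]C>>CC[C:8]1=[C:3](C)[N:6](C(=O)OC)[N:2](C)[CH2:4]1`. The step drawn here, read from left to right, is a 1,3-dipolar cycloaddition of an azomethine imine to an alkyne. The first molecule, `[CH2:4]=[N+:2](C)[N-:6]C(=O)OC`, offers a chain of three reacting atoms, C4, N2 and N6. Its middle atom, N2, carries a methyl group and a formal positive charge and is double-bonded to C4, a methylene end with two hydrogens and no other substituent. N6 is joined to N2 by a single bond and carries a formal negative charge and the ester group, whose carbonyl carbon is bonded directly to N6. The second molecule, `C[C:3]#[C:8]CC`, is an unsymmetrical alkyne: C8 carries an ethyl group, C3 carries a methyl group, and neither alkyne carbon bears hydrogen. Two bonds form, each joining one end of the three-atom chain to one alkyne carbon. C4-C8 forms between the methylene end and the ethyl-bearing carbon, and N6-C3 forms between the nitrogen with the ester group and the methyl-bearing carbon. Two further bonds change their order: C4-N2 drops to a single bond, and C8-C3 drops to a double bond. The product, `CC[C:8]1=[C:3](C)[N:6](C(=O)OC)[N:2](C)[CH2:4]1`, holds a new five-membered ring of N2, N6, C3, C8 and C4 and has no formal charges. In this ring, C3 and C8 share the double bond and keep their methyl and ethyl groups, C4 is a ring methylene, N2 keeps its methyl group and N6 keeps its ester group.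

In this class two molecules meet at the saddle point; level, geometries and harmonic frequencies: B3LYP-D3(BJ)/def2-SVP, gas phase; both barriers count from the separated molecules. Added here is the change in zero-point energy, the energy that a molecule's vibrations keep even at absolute zero. 3.2 kcal/mol in electronic energy, 4.4 kcal/mol with zero-point energy: a correction of +1.2 kcal/mol. Four in five of 54 counted reactions of the class show a correction from +0.7 kcal/mol to +1.2 kcal/mol, median +1.0 kcal/mol. A margin of 0.3 kcal/mol around the electronic barrier plus 1.0 kcal/mol took in at least four in five of these reactions: keep it for a further reaction. Here: 4.2 kcal/mol by the sum, 4.4 kcal/mol by the calculation: 0.2 kcal/mol apart, inside the margin.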